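The question is this: for the step `C[C:5]1=[C:1](C(F)(F)F)[C@H:6]2[C:11](C(F)(F)F)=[CH:7][C@@H:2]1[C:3](=O)[O:4]2>>O=[C:3]=[O:4].C[c:5]1[cH:2][cH:7][c:11](C(F)(F)F)[cH:6][c:1]1C(F)(F)F`, how high is the barrier, how long are the two breaking bonds at the transition state, and where on the path does that transition state stand?

The forecaster saw the structures, the bonds that change, the level and the medium, and it saw no number of the calculation. The drawn reactant holds a six-membered carbon ring spanned by a bridge of two atoms. C2 and C6 are the bridgeheads. C2 is joined to C3, C5 and C7, and C6 is joined to O4, C1 and C11. The bridge is an ester group, with C3 carrying the carbonyl oxygen and O4 linking C3 to C6. C5-C1 and C7-C11 are drawn as double bonds. C5 carries a methyl group, while C1 and C11 each carry a trifluoromethyl group. Two bonds break as drawn, C2-C3 and C6-O4, and C3 and O4 leave as part of carbon dioxide. The carbon ring stays behind as an arene. The step drawn here, read from left to right, is a retro-Diels-Alder loss of carbon dioxide from the bicyclic adduct of a 2-pyrone and an alkyne.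

The forecaster argued that the new arene ring and the linear carbon dioxide would make the step strongly exothermic. It concluded that the transition state should be early, with both breaking bonds stretched only moderately. The forecaster judged C6-O4 to be the weaker and more polar bond, and it expected that bond to stretch further than C2-C3. It expected the trifluoromethyl groups beside C6 to dampen this difference somewhat. The forecaster thought that this loss of carbon dioxide would need heating. It reasoned that the trifluoromethyl groups would slightly raise the cost of loosening the bridge.

Begin with the carbon-carbon bond of the bridge. The optimised reactant has C2-C3 at 1.55 Å at the reactant end of the path, and the path then reaches C2-C3 at 1.78 Å at the transition state. The forecast of 2.12 Å for C2-C3 is 0.34 Å longer than the calculated value.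

The carbon-oxygen bond of the bridge is next. The calculation has C6-O4 at 1.46 Å at the reactant end of the path, and the path then reaches C6-O4 at 1.90 Å at the transition state. The forecast of 2.22 Å for C6-O4 is 0.32 Å longer than the calculated value.

This saddle point carries a single imaginary frequency of 589i cm-1. Both bridge bonds take part in that motion: C2-C3 makes up 47% of the stretching of the two breaking bonds in the imaginary mode, and C6-O4 makes up 53% of the stretching of the two breaking bonds in the imaginary mode.

How far have the bonds come at this point? Charges are IAO charges and bond orders are Wiberg bond orders in the IAO basis, at B3LYP-D3(BJ)/def2-SVP. The bond order of C2-C3 at the transition state, 0.62, is larger than that of C6-O4, 0.46. In terms of progress, C2-C3 has made 31% of its change in bond order at the transition state, and C6-O4 has made 49% of its change in bond order. On average the two breaking bonds stand at 40% of their change in bond order. The ring bonds at C2 show a C2-C7 bond order of 1.12 and a C2-C5 bond order of 1.10. Those at C6 show a C11-C6 bond order of 1.14 and a C6-C1 bond order of 1.17. The two ring bonds drawn double in the reactant show a C7-C11 bond order of 1.67 and a C5-C1 bond order of 1.59. Inside the leaving bridge, the calculation has an O4-C3 bond order of 1.41. At the transition state, C2-C3 is less advanced than C6-O4. The path runs in one stage. On the position along the path, the blind forecast that the transition state would be early does not hold: this is a central transition state.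

The energies remain. What follows is electronic energy at B3LYP-D3(BJ)/def2-TZVP on geometries from B3LYP-D3(BJ)/def2-SVP in the gas phase wherever nothing else is named, with each barrier counted from the reactant at its lowest located minimum. The whole step carries a -51.7 kcal/mol reaction energy in electronic energy between the separate, relaxed molecules of the two sides at B3LYP-D3(BJ)/def2-TZVP//B3LYP-D3(BJ)/def2-SVP in the gas phase. The climb comes out as a 13.9 kcal/mol barrier in electronic energy above the reactant at its lowest located minimum at B3LYP-D3(BJ)/def2-TZVP//B3LYP-D3(BJ)/def2-SVP in the gas phase. The blind forecast of 28.0 kcal/mol for the barrier in electronic energy above the reactant at its lowest located minimum at B3LYP-D3(BJ)/def2-TZVP//B3LYP-D3(BJ)/def2-SVP in the gas phase lies 14.1 kcal/mol over the calculated value. With the geometries unchanged, a better level, ωB97M-V/def2-TZVP, gives this step a barrier of 20.1 kcal/mol and a reaction energy of -43.1 kcal/mol.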